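Look at the two molecules as drawn before you think of any energy. In `CC(C)(C)C(=O)[N:5]=[O:7]` the nitrogen N5 carries a double bond to the oxygen O7, and on its other side it is bonded to a carbonyl carbon, which in turn holds a tert-butyl group. The partner is water, `[OH2:6]`, with H6 on O6. The product is `CC(C)(C)C(=O)[N:5]([OH:7])[OH:6]`: N5 now bears two hydroxyl groups.

Which bonds have to change for that? N5-O6 forms and O7-H6 forms. O6-H6 breaks. N5-O7 drops to a single bond. So water adds across the nitrogen-oxygen double bond, its oxygen going to nitrogen and one of its hydrogens going to oxygen. What shape does that take at the saddle point? There the reacting atoms N5, O6, H6 and O7 form a ring of four atoms.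

The saddle point and the minima on both sides of it were optimised at B3LYP-D3(BJ)/def2-SVP in the gas phase; every other level you are about to meet is a single point on those structures. Before any energy we fix the convention: unless something else is named, an energy here is an electronic energy at B3LYP-D3(BJ)/def2-SVP in the gas phase, and a barrier is counted from the separated molecules.

Now the open questions. How far does the barrier move when you keep the structures and change the level? And in which direction?

Start with the dispersion term, and you learn that at B3LYP-D3(BJ)/def2-SVP, in electronic energy, the D3(BJ) dispersion term lowers the barrier, counted from the separated molecules, by 2.7 kcal/mol. Next comes the first of the two levels with the other basis set, and the calculation finds that in electronic energy in the gas phase, the change from B3LYP-D3(BJ)/def2-SVP to M06-2X/def2-TZVP//B3LYP-D3(BJ)/def2-SVP raises the barrier, counted from the separated molecules, by 7.2 kcal/mol. For the second of them, in electronic energy in the gas phase, the change from B3LYP-D3(BJ)/def2-SVP to ωB97M-V/def2-TZVP//B3LYP-D3(BJ)/def2-SVP raises the barrier, counted from the separated molecules, by 6.4 kcal/mol.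

You have the shifts; how high are the barriers themselves? Start from the geometry's own level, where the step has a 33.9 kcal/mol barrier in electronic energy above the separated molecules at B3LYP-D3(BJ)/def2-SVP in the gas phase. With the dispersion term left out, it has a 36.6 kcal/mol barrier in electronic energy above the separated molecules at B3LYP/def2-SVP//B3LYP-D3(BJ)/def2-SVP in the gas phase. The third level assigns this water addition a 41.1 kcal/mol barrier in electronic energy above the separated molecules at M06-2X/def2-TZVP//B3LYP-D3(BJ)/def2-SVP in the gas phase. The fourth level assigns it a 40.3 kcal/mol barrier in electronic energy above the separated molecules at ωB97M-V/def2-TZVP//B3LYP-D3(BJ)/def2-SVP in the gas phase.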